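The ketene `CC(=C=O)C(C)C` carries two different groups on its terminal carbon, and the aldehyde `COCC=O` carries a methoxymethyl group next to its carbonyl carbon. With the reacting atoms labelled, `CC(C)[C:6](C)=[C:4]=O` and `COC[CH:3]=[O:2]` put a methyl group and an isopropyl group on C6, and the ketene oxygen on the central carbon C4. The isopropyl group branches at the atom bound to C6, whereas the methyl group does not. On the partner, C3 bears a hydrogen and the methoxymethyl group, and O2 is the carbonyl oxygen. The methoxymethyl group reaches C3 through its methylene carbon, with the ether oxygen one atom further out.

The step as a whole is `CC(C)[C:6](C)=[C:4]=O.COC[CH:3]=[O:2]>>COC[C@@H:3]1[C@@:6](C)(C(C)C)[C:4](=O)[O:2]1`. In it C6-C3 forms and C4-O2 forms, while C6-C4 drops to a single bond and C3-O2 drops to a single bond. The drawn product is a four-membered lactone. In that ring O2 is the ring oxygen and C4 is the carbonyl carbon, and both C3 and C6 are stereocentres. Both paths make and change exactly these bonds, and they part by stereochemistry alone. The trans lactone `COC[C@H:3]1[O:2][C:4](=O)[C@:6]1(C)C(C)C` and the cis lactone `COC[C@H:3]1[O:2][C:4](=O)[C@@:6]1(C)C(C)C` differ only in the configuration at C6 relative to C3.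

The forecaster reasoned that the barrier difference would come from how the groups on C3 and C6 are arranged as the new carbon-carbon bond forms. In the cis lactone path the methoxymethyl chain was expected to approach across the branched isopropyl group. In the trans lactone path it was expected to sit over the small methyl group. The forecaster judged that the flexible chain would ease that approach, and that the gap should stay narrow. The forecaster thought that keeping the two largest groups apart should outweigh this. The forecaster expected that the trans lactone path would have the lower barrier.

The level is ωB97M-V/def2-TZVP//B3LYP-D3(BJ)/def2-SVP in the gas phase and the energies are given in electronic energy, unless something else is named; a barrier is counted from the separated molecules. As to the ordering of the two barriers, the blind forecast that the trans lactone path would have the lower barrier holds: the barrier in electronic energy above the separated molecules at ωB97M-V/def2-TZVP//B3LYP-D3(BJ)/def2-SVP in the gas phase on the trans lactone path, 24.2 kcal/mol, is lower than that on the cis lactone path, 25.9 kcal/mol. The blind forecast of 1.5 kcal/mol for the gap by which the trans lactone path would lie below the other, both barriers taken in electronic energy above the separated molecules at ωB97M-V/def2-TZVP//B3LYP-D3(BJ)/def2-SVP in the gas phase, came out 0.2 kcal/mol too small, which counts as a hit.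

The saddle points themselves come next, with two questions at each: how far the forming bonds have come, and how the charge is spread. By bond order is meant the Wiberg bond order in the IAO basis, by charge the IAO charge, at B3LYP-D3(BJ)/def2-SVP. Along the reaction coordinate, the transition state is early in both paths. The optimised structures show C6-C3 at 2.35 Å and C4-O2 at 1.83 Å at the transition state of the trans lactone path, beside C6-C3 at 2.23 Å and C4-O2 at 1.94 Å at the transition state of the cis lactone path. On the progress of the two forming bonds, at the transition state of the cis lactone path, C6-C3 and C4-O2 are about equally far along.

Returning to the energies, the barrier in electronic energy above the separated molecules at ωB97M-V/def2-TZVP//B3LYP-D3(BJ)/def2-SVP in the gas phase of the cis lactone path lies 1.7 kcal/mol above that of the trans lactone path. In this comparison, the trans lactone path is favoured over the cis lactone path, of the paths computed. The two products can be set against each other as well: the reaction energy in electronic energy between the separate, relaxed molecules of the two sides at ωB97M-V/def2-TZVP//B3LYP-D3(BJ)/def2-SVP in the gas phase on the trans lactone path, -37.4 kcal/mol, and that on the cis lactone path, -37.2 kcal/mol, are about the same. A second pair of barriers belongs here: the barrier in electronic energy above the separated molecules at B3LYP-D3(BJ)/def2-SVP in the gas phase on the trans lactone path, 20.2 kcal/mol, is lower than that on the cis lactone path, 22.2 kcal/mol.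

What then differs between the saddle points? Three of the reacting atoms can be dealt with at once: the two paths are about the same in the charge on C6, the charge on C4 and the charge on C3, all at the transition state. The fourth is the aldehyde oxygen, where the charge on O2 at the transition state of the cis lactone path, -0.47 e, is more negative than that at the transition state of the trans lactone path, -0.42 e. The forming bonds carry the remaining contrast. For the new carbon-carbon bond, C6-C3 at the transition state of the cis lactone path, 2.23 Å, is shorter than that bond at the transition state of the trans lactone path, 2.35 Å. For the new bond to oxygen, C4-O2 at the transition state of the cis lactone path, 1.94 Å, is longer than that bond at the transition state of the trans lactone path, 1.83 Å.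

Does the C4-O2 distance at the transition state go along with the barrier in this pair?

In this pair the lower barrier in electronic energy above the separated molecules at ωB97M-V/def2-TZVP//B3LYP-D3(BJ)/def2-SVP in the gas phase goes with the shorter C4-O2 distance at the transition state.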